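Start with the groups in `CC[CH:8]=[C:9]=O.FC=[C:5]=[O:7]>>CC[C@H:8]1[C:9](=O)[O:7]/[C:5]1=C\F`. On the left stand two ketenes, and each carries something different at its reacting atoms. In the ketene that holds C8 and C9, the end carbon C8 bears an ethyl group and a hydrogen, and C9, the central carbon, bears its own ketene oxygen. In the other ketene, C5 is the central carbon and O7 is its oxygen. The unlabelled end carbon joined to C5 bears a fluorine and a hydrogen. The ethyl group therefore stands directly on a reacting atom, C8, and the fluorine stands one carbon out from a reacting atom, C5.

The step drawn here, read from left to right, is a [2+2] cycloaddition of two ketenes to a 4-alkylidene beta-lactone (the diketene type).

Now follow the atoms from left to right. C8-C5 forms, joining the ethyl-bearing carbon to the central carbon of the fluorine-bearing ketene. C9-O7 forms, joining the central carbon of the ethyl-bearing ketene to the oxygen of the fluorine-bearing one. No bond breaks outright. C8-C9 drops to a single bond, and C5-O7 drops to a single bond. Counting on the drawn structures, the two ketenes hold four double bonds on the left, and the product holds two on the right.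

Walk round the product: C8, C9, O7, C5 and back to C8. That is a four-membered ring of three carbons and one oxygen. C8 keeps its ethyl group and its hydrogen, and with C9 and C5 as its other neighbours it has four different groups on it, so it is a stereocentre, drawn as one definite hand. C9 keeps its own oxygen as a carbonyl outside the ring. O7 now sits in the ring between C9 and C5. C5 keeps its double bond to the fluorine-bearing carbon, which stays outside the ring and still carries its fluorine and hydrogen.

At B3LYP-D3(BJ)/def2-SVP in the gas phase: electronic energies, counted from the complex of the two partners; a bond's progress is the share made of its change in Wiberg bond order between the path's two ends. This step's barrier is 11.7 kcal/mol and its reaction energy -37.3 kcal/mol. At the saddle point C8-C5 measures 1.64 Å (bond order 0.73) and C9-O7 measures 2.48 Å (bond order 0.14). There the two forming bonds have come 43% of their way on the mean; in its class, 251 steps computed alike, the median is 33% and eight of ten lie between 26% and 44%: this step lies at the upper edge of that span, within a point of its end. Cut in two at their median reaction energy, -30.8 kcal/mol, these steps part so: the more downhill half has its saddle points at a median of 28%, the other half at 39%: in this class the bonds have come less far at the saddle points of the more downhill steps; this step is of the more downhill half. Taken class by class, 87 classes computed alike: the classes' saddle points lie at a median of 27% in the third with the most downhill median reaction energies (-107.9 kcal/mol to -31.5 kcal/mol), 39% in the middle third, 51% in the third at the uphill end (-9.5 kcal/mol to +39.7 kcal/mol); this step's class, at -30.8 kcal/mol, belongs to the middle third; for related steps textbooks know this direction, the more downhill the earlier the saddle point, as the Hammond postulate. Of every 100 steps of this step's class 97 have the bond in C8-C5's place further along at the saddle point, 0 the one in C9-O7's place, and in 3 the two are level or no call can be made; in this step C8-C5 is the further along. Within 11 points of the median of this step's class: there lie eight of ten or more of its steps, and so much a next step of the class has to allow for; less far the more downhill that next step is.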